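`C/[N:5]=[CH:8]/[C:1](=[O:3])[NH2:6]`

N6-N5 has to form and C1-N6 has to break in the reaction `C/[N:5]=[CH:8]/[C:1](=[O:3])[NH2:6]>>C[N:5]([CH:8]=[C:1]=[O:3])[NH2:6]`. Sorted by what happens to the bonds, this step stands with steps that start from one molecule, from a public data set, recomputed alike, in which likewise a nitrogen-nitrogen bond forms, a carbon-nitrogen bond breaks, a carbon-carbon single bond becomes a double bond and a carbon-nitrogen double bond becomes a single bond. Of a structure only the changing bonds, and which of them have an atom in common, decide on membership; 9 non-hydrogen atoms is the largest member's size. The reactant is one open-chain molecule, a primary amide joined to an imine. Its carbonyl carbon C1 carries the double-bonded O3 and the amino nitrogen N6, and its third bond runs to C8, a carbon with one hydrogen. C8 stands in a double bond to the imine nitrogen N5, which bears a methyl group. N6 and N5 share no bond in the reactant: the chain between them runs through C1 and C8. In the step C1-N6 breaks and N6-N5 forms, which puts the amino group on N5. C1-C8 rises to a double bond, and C8-N5 drops to a single bond. At the saddle point four of the five labelled atoms form a ring, and the remaining one lies outside it. The product is a ketene with a hydrazine nitrogen on its end: C1 now carries two double bonds, to C8 and to O3; C8 carries its hydrogen and a single bond to N5; and N5 bears the methyl group, the amino group and C8. On geometries from B3LYP-D3(BJ)/def2-SVP throughout: electronic energies in the gas phase, with barriers from the minimum at the reactant end of the path. The barrier of this step: 93.3 kcal/mol at B3LYP-D3(BJ)/def2-SVP; 95.4 kcal/mol at ωB97M-V/def2-TZVP; the move, +2.1 kcal/mol. For that change the class's median is +2.0 kcal/mol over 67 steps computed alike; eight of ten lie between -0.9 kcal/mol and +4.8 kcal/mol; this step lies inside that span. A median move of +2.0 kcal/mol is less than the scatter around it: the allowance counts for more than the median; the barrier at ωB97M-V/def2-TZVP of a next step computed alike is estimated by its barrier at B3LYP-D3(BJ)/def2-SVP with the class's median added, give or take 2.9 kcal/mol: eight of ten or more of the counted steps lay inside. If nothing is added, this step's barrier at B3LYP-D3(BJ)/def2-SVP is 2.1 kcal/mol off the one at ωB97M-V/def2-TZVP; with the median added the sum reads 95.3 kcal/mol and misses by 0.1 kcal/mol: within the allowance. This step is itself among the 67 steps counted.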